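`[Pd:4]([Br:2])(<-[C:3]1N(C(C)C)C=CN1C(C)C)[C@H:1]([CH2:5]c1cc(C(=O)c2[nH]c(Br)c(c2Br)Br)c(O)c(Cl)c1)C(=O)OC`

Dear colleague, the methyl ester on C1 and the aryl ring on C5 come through this step untouched. That ring carries a hydroxyl flanked by a chlorine on one side and, on the other, a ketone leading to a pyrrole whose free ring carbons all hold bromine, and the pyrrole nitrogen keeps its hydrogen. That whole decorated end sits apart from the metal, and we can set it aside for now. Here is the step: `[Pd:4]([Br:2])(<-[C:3]1N(C(C)C)C=CN1C(C)C)[C@H:1]([CH2:5]c1cc(C(=O)c2[nH]c(Br)c(c2Br)Br)c(O)c(Cl)c1)C(=O)OC>>[PdH:4]<-1([Br:2])(<-[C:3]2N(C(C)C)C=CN2C(C)C)<-[CH:5](c2cc(c(c(Cl)c2)O)C(c2c(Br)c(Br)c(Br)[nH]2)=O)=[CH:1]1C(OC)=O`.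

The step is a beta-hydride elimination at palladium. Look first at what the metal holds. In the starting complex Pd4 carries a diisopropyl imidazolylidene carbene and bromide. Its carbon neighbour in the chain is C1, which bears the ester and leads on to C5, and C5 carries the aryl ring, H5 and one further hydrogen. A neural network potential named OrbMol v2 provided both energies and geometries. The atoms that take part are few. By the drawing, Pd4-H5 forms, and C5-H5 breaks; C5 joins Pd4 as part of the bound alkene.

The drawing leaves three things open. Does H5 already feel the metal before it leaves C5? It is not drawn, but at the start H5 and C5 are already held by Pd4, an agostic contact. Which ligand faces which across the metal at each end of the step? At the start C1 stands across Pd4 from C3, at the end the former H5 from Br2; forms with the ligands rearranged were not examined. And on which sides of the new double bond do the ester and the aryl ring come to lie? The bound alkene ends with its two groups on one side of the double bond.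

Now the geometry, with H5 first. In the starting form C5-H5 is 1.20 Å, at the top of the barrier 1.67 Å. Pd4-H5 is 1.56 Å at the top of the barrier and 1.54 Å in the final form. Then comes the carbon that gives it up. Pd4-C5 passes from 2.27 Å in the starting form to 2.22 Å at the top of the barrier. Next is the link between C1 and C5, which ends as the alkene. C1-C5 moves from 1.49 Å through 1.41 Å at the top of the barrier to 1.37 Å. At the top of the barrier Pd4-C1 is 2.13 Å; it is 2.04 Å in the starting form and 2.21 Å in the final form. The last two distances belong to the ligands that stay on the metal. At the top of the barrier Pd4-C3 measures 2.04 Å; it is 2.08 Å in the starting form and 2.00 Å in the final form. In the starting form Pd4-Br2 is 2.43 Å, at the top of the barrier 2.49 Å, in the final form 2.54 Å.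

That leaves the energies. OrbMol v2 was fitted to ωB97M-V/def2-TZVPD, and a small network trained at that level on similar steps corrected its electronic energies. Zero-point energy is left out of the electronic energies, and a hydrogen moves in this step. Barriers count from the starting form, as gas-phase electronic energy, except where stated. The shift of H5 has to pass a barrier that comes to 3.4 kcal/mol in electronic energy. A single initial conformer lies behind the barrier. The end minus the start is 0.5 kcal/mol in electronic energy, too little to call one the lower. Counted on the other scale, the same shift faces an activation barrier of 2.4 kcal/mol in free energy (298 K, one atmosphere, low modes after Grimme). Thermal terms come from the potential without the correction. In free energy at 298 K the end lies at 0.4 kcal/mol against the start. In one direction, forward or back, the barrier lies near the method's error. Just this step of the cycle was computed.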